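Question: in which two orientations can the ylide `[CH2-][N+]#CC` close a ring with the alkyne `CC#Cc1ccccc1OC`, and what does the calculation give for the two transition states and barriers?

Answer: start with the groups as drawn. In the labelled ylide, `C[C:5]#[N+:9][CH2-:1]`, the terminal carbon C1 is a methylene group with a formal negative charge, bonded to the positively charged nitrogen N9. N9 is triply bonded to C5, and C5 carries a methyl group. In the labelled alkyne, `COc1ccccc1[C:3]#[C:6]C`, C3 carries the aryl ring, whose methoxy group stands ortho to the point of attachment, and C6 carries a methyl group. Each molecule has two different reacting ends, so two ring closures are possible.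

Path 2 is drawn as `C[C:5]#[N+:9][CH2-:1].COc1ccccc1[C:3]#[C:6]C>>COc1ccccc1[C:3]1=[C:6](C)[CH2:1][N:9]=[C:5]1C`. Here C5-C3 forms and C1-C6 forms. The product is `COc1ccccc1[C:3]1=[C:6](C)[CH2:1][N:9]=[C:5]1C`, a five-membered ring in which the aryl-bearing C3 is bonded to C5 and the methyl-bearing C6 is bonded to the methylene carbon C1.

Path 1 is drawn as `C[C:5]#[N+:9][CH2-:1].COc1ccccc1[C:3]#[C:6]C>>COc1ccccc1[C:3]1=[C:6](C)[C:5](C)=[N:9][CH2:1]1`. Here C5-C6 forms and C1-C3 forms. The product is `COc1ccccc1[C:3]1=[C:6](C)[C:5](C)=[N:9][CH2:1]1`, again a five-membered ring, now with the aryl-bearing C3 bonded to the methylene carbon C1 and the methyl-bearing C6 bonded to C5. In both products C3-C6, a triple bond in the alkyne, is drawn as a double bond, and so is C5-N9, a triple bond in the ylide.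

From these structures the forecaster reasoned, probably mistakenly, that C1 would be the most nucleophilic point of the ylide; in a simple nitrile ylide that is usually the nitrile carbon, here C5. The forecaster reasoned that a nucleophile would attach at C6 and that the negative charge building on C3 would be held by the aryl ring. Taking C1 for the nucleophilic end, the forecaster argued that path 2 would pair the largest donor coefficient of the ylide with the largest acceptor coefficient of the alkyne. On the same premise, path 1 would place the nucleophilic end on the carbon less able to accept charge. The forecaster expected that path 2 would have the lower barrier.

Energies are given in electronic energy at ωB97M-V/def2-TZVP//B3LYP-D3(BJ)/def2-SVP in the gas phase, unless something else is named, and a barrier is counted from the separated molecules. The blind forecast that path 2 would have the lower barrier does not hold: the barrier in electronic energy above the separated molecules at ωB97M-V/def2-TZVP//B3LYP-D3(BJ)/def2-SVP in the gas phase on path 2, 8.7 kcal/mol, and that on path 1, 9.4 kcal/mol, are about the same.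

Now the transition states. On path 1 the reacting atoms form a ring of five atoms at the saddle point. How far have the forming bonds come on each path? By bond order is meant the Wiberg bond order in the IAO basis, at B3LYP-D3(BJ)/def2-SVP. On path 2, C5-C3 stands at 16% of its change in bond order at the transition state of path 2, and C1-C6 stands at 21% of its change in bond order. Turning to path 1, C5-C6 stands at 22% of its change in bond order at the transition state of path 1, and C1-C3 stands at 17% of its change in bond order. C5-C6 and C1-C3 are about equally far along at the transition state of path 1. The transition state is early in both paths. The two paths are about the same in the mean share of their change in bond order that the two forming bonds have made and the synchronicity, all at the transition state. The paths differ in the pairing of the atoms: the aryl-bearing C3 meets C5 on path 2 and C1 on path 1.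

Next come the barriers from the geometry step: the barrier in electronic energy above the separated molecules at B3LYP-D3(BJ)/def2-SVP in the gas phase on path 2, 5.9 kcal/mol, and that on path 1, 6.2 kcal/mol, are about the same. On the product side, the reaction energy in electronic energy between the separate, relaxed molecules of the two sides at ωB97M-V/def2-TZVP//B3LYP-D3(BJ)/def2-SVP in the gas phase on path 2, -96.1 kcal/mol, and that on path 1, -95.4 kcal/mol, are about the same.

Now the two barriers side by side: the barrier in electronic energy above the separated molecules at ωB97M-V/def2-TZVP//B3LYP-D3(BJ)/def2-SVP in the gas phase of path 1 and that of path 2 lie 0.7 kcal/mol apart, which counts as about the same. Path 2 and path 1 lie too close to name a winner.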